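Question: which bonds have to be made and broken in `N#C[C:5]1=[CH:2][C@:6]2(c3ccccc3)[CH2:9][CH2:3][C@H:11]1[CH:4]=[CH:8]2>>N#C[c:5]1[cH:11][cH:4][cH:8][c:6](-c2ccccc2)[cH:2]1.[CH2:3]=[CH2:9]`, and what is each molecule on the two sides?

C6-C9 and C11-C3 have to break, and every pair of atoms bonded in the products is bonded in the reactant as well. As drawn, from left to right, this step is a retro-Diels-Alder loss of an alkene from a bicyclooctadiene to an arene.

The reactant is a bicyclic nitrile with eight ring carbons, joined as three two-carbon bridges between two bridgehead carbons. Those bridgeheads are C6, which carries the phenyl group, and C11, which carries a hydrogen. One bridge is the double bond C5-C2, with the cyano group on C5 and a hydrogen on C2; C2 is bonded to C6, and C5 to C11. The second bridge is the double bond C8-C4, with C8 bonded to C6 and C4 to C11. The third bridge is the single bond C3-C9 between two methylene carbons, with C9 bonded to C6 and C3 to C11.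

On the product side, C9 and C3 make up ethene, in which C3-C9 rises to a double bond. C2, C5, C11, C4, C8 and C6 make up the benzene ring of the other product, a biphenyl bearing the cyano group on C5 and the phenyl group on C6, with C2 the ring carbon between them. C6-C8, C6-C2, C4-C11 and C11-C5 gain double-bond character in that ring, and C8-C4 and C5-C2, double in the reactant, are ring bonds of the arene.

Reaction energies are differences between the separate, relaxed molecules of the two sides; one set of geometries, optimised at B3LYP-D3(BJ)/def2-SVP, serves both levels; the comparison is of electronic energies in the gas phase. From M06-2X/def2-TZVP to ωB97M-V/def2-TZVP this step's reaction energy goes from -3.0 kcal/mol to 0.5 kcal/mol; the shift is +3.5 kcal/mol; the two levels give the reaction energy opposite signs. Among the 149 steps counted for this class, shifts run from +2.9 kcal/mol to +3.8 kcal/mol in eight cases of ten, with a median of +3.3 kcal/mol; among those counted, this step lies inside that span. With a further step of this class in hand, add 3.3 kcal/mol to the value at M06-2X/def2-TZVP, and the result estimates that step's reaction energy at ωB97M-V/def2-TZVP, with a margin of 0.5 kcal/mol, as far as that span reaches from the median; what the margin covers is the shift's spread among the counted steps, not the error of either level. Worked on this step, -3.0 kcal/mol plus 3.3 kcal/mol makes 0.3 kcal/mol, against 0.5 kcal/mol at ωB97M-V/def2-TZVP; the two values lie 0.2 kcal/mol apart, inside the margin.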